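How far apart do the two computed barriers of this step lie, and what do I allow for on a next step like it?

Let us begin with what sits at the reacting atoms in the drawing, `FC(F)(F)Oc1ccc([C:4]#[N+:6][CH-:1][CH:5]=[CH2:8])cc1>>FC(F)(F)Oc1ccc([C:4]2=[N:6][CH:1]=[CH:5][CH2:8]2)cc1`. C4 carries a benzene ring, and that ring bears a trifluoromethoxy group para to C4; C8 is a methylene end with two hydrogens. The step drawn here, read from left to right, is a 1,5-electrocyclisation of a C-vinyl nitrile ylide.

Now walk along the chain of the reactant. C4 is joined by a triple bond to N6, which carries a formal positive charge. N6 is singly bonded to C1, a carbon with one hydrogen and a formal negative charge. C1 is singly bonded to C5, which has one hydrogen and a double bond to C8. The two charged atoms stand side by side, and the molecule as a whole is neutral. The two ends of this chain are C4 and C8, and these are the atoms that meet. The one bond that forms is C4-C8. C5-C8 drops to a single bond, and C1-C5 rises to a double bond. C4-N6 is drawn triple in the reactant and double in the product. The product carries no formal charges. What is new in it is a five-membered ring of C4, N6, C1, C5 and C8, in which C4 bears the benzene ring and C8 is a ring methylene.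

Geometries from B3LYP-D3(BJ)/def2-SVP; on them electronic energies in the gas phase, barriers from the reactant at its lowest located minimum. 11.9 kcal/mol at M06-2X/def2-TZVP, 8.9 kcal/mol at ωB97M-V/def2-TZVP: this step's barrier moves by -3.0 kcal/mol between the two. Among the 73 steps of its class computed alike the median move is -2.8 kcal/mol; between -3.2 kcal/mol and -2.6 kcal/mol lie eight of ten: this step lies inside that span. For a next step computed alike expect the barrier at ωB97M-V/def2-TZVP within 0.4 kcal/mol of its barrier at M06-2X/def2-TZVP plus the class's median: it held in eight of ten or more of these steps. For this step the sum of 11.9 kcal/mol and the median is 9.1 kcal/mol; the barrier at ωB97M-V/def2-TZVP is 8.9 kcal/mol, 0.2 kcal/mol away, within the allowance; without the median the distance is 3.0 kcal/mol. The 73 steps counted include this step.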